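What can be read off the drawn structures before any energy is asked for? In `C1C[C:1]([CH:9]=[CH2:3])=[CH:8]C1` a vinyl group, C9 and C3, hangs on C1 of a five-membered ring, and C1 is doubly bonded to the ring carbon C8. In `O=[N+]([O-])[CH:5]=[CH2:2]` a nitro group sits on C5, next to the methylene end C2. On the way to `O=[N+]([O-])[C@H:5]1[CH2:3][CH:9]=[C:1]2CCC[C@@H:8]2[CH2:2]1` two bonds form. C3-C5 forms and C8-C2 closes the new ring. C9-C1 rises to a double bond. C3-C9, C1-C8 and C5-C2 each drop to a single bond. The reacting atoms form a ring of six at the saddle point, and the path is the exo one.

How high would one put the climb from the structures alone? The forecaster reasoned that the nitro group makes the alkene eager to add to a diene enriched by its ring alkyl groups. It reasoned that joining C5 to the unsubstituted end C3 should keep the cost of the forming bonds down. The forecaster expected a conformational price for bringing the vinyl group into the arrangement needed for addition. For the reaction energy it reasoned that trading two pi bonds for two sigma bonds should pay off strongly, and that ring fusion and the lost conjugation of the nitro group would take a part back.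

A barrier needs its convention stated: barriers are counted from the separated molecules; unless something else is named they are given in electronic energy, in the gas phase, at ωB97M-V/def2-TZVP//B3LYP-D3(BJ)/def2-SVP. For this saddle point the calculation finds a barrier in electronic energy above the separated molecules at ωB97M-V/def2-TZVP//B3LYP-D3(BJ)/def2-SVP in the gas phase that comes to 15.2 kcal/mol. On the barrier, the blind forecast of 17.0 kcal/mol for the barrier in electronic energy above the separated molecules at ωB97M-V/def2-TZVP//B3LYP-D3(BJ)/def2-SVP in the gas phase lies 1.8 kcal/mol over the calculated value and counts as a hit. The blind forecast of -38.0 kcal/mol for the reaction energy in electronic energy between the separate, relaxed molecules of the two sides at ωB97M-V/def2-TZVP//B3LYP-D3(BJ)/def2-SVP in the gas phase lies 10.9 kcal/mol over the calculated value.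

What does the kind of energy do to the number? As a start, going from electronic energy to electronic energy with zero-point energy at B3LYP-D3(BJ)/def2-SVP in the gas phase raises the barrier, counted from the separated molecules, by 1.8 kcal/mol. Next, going from electronic energy to enthalpy at B3LYP-D3(BJ)/def2-SVP in the gas phase moves the barrier, counted from the separated molecules, by 1.0 kcal/mol, which counts as about the same. In free energy the optimised structures yield a barrier in free energy (harmonic, 1 atm) above the separated molecules at ωB97M-V/def2-TZVP//B3LYP-D3(BJ)/def2-SVP in the gas phase that comes to 30.3 kcal/mol. What about soft vibrations? In the treatment after Grimme each vibration's entropy lies between that of a harmonic oscillator and that of a free rotor, closer to the rotor the softer the vibration, while zero-point energy and enthalpy stay harmonic. With it comes a barrier in free energy (low modes after Grimme, 1 atm) above the separated molecules at ωB97M-V/def2-TZVP//B3LYP-D3(BJ)/def2-SVP in the gas phase that comes to 30.8 kcal/mol. With the other standard state there is a barrier in free energy (low modes after Grimme, 1 M) above the separated molecules at ωB97M-V/def2-TZVP//B3LYP-D3(BJ)/def2-SVP in the gas phase that comes to 28.9 kcal/mol.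

What do other levels say of the same geometries? Side by side, with the saddle point and the minima on both sides kept as optimised at B3LYP-D3(BJ)/def2-SVP, the barrier in electronic energy above the separated molecules in the gas phase comes to 8.2 kcal/mol at B3LYP-D3(BJ)/def2-SVP, 11.9 kcal/mol at B3LYP-D3(BJ)/def2-TZVP, 11.8 kcal/mol at M06-2X/6-311+G(d,p), 10.4 kcal/mol at M06-2X/6-31G(d) and 15.2 kcal/mol at ωB97M-V/def2-TZVP. And a medium? For one continuum, going from the gas phase to the SMD (solvation model based on density) continuum model of acetonitrile at B3LYP-D3(BJ)/def2-SVP, in electronic energy, moves the barrier, counted from the separated molecules, by 0.4 kcal/mol, which counts as about the same. For another, going from the gas phase to the SMD (solvation model based on density) continuum model of toluene at B3LYP-D3(BJ)/def2-SVP, in electronic energy, moves the barrier, counted from the separated molecules, by 0.2 kcal/mol, which counts as about the same.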